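In `O=[C:1]=[C:3](Cl)Cl.COC(OC)[CH:8]=[O:4]>>COC(OC)[C@@H:8]1[C:3](Cl)(Cl)[C:1](=O)[O:4]1`, C3-C8 and C1-O4 are the two bonds that form. C3-C1 drops to a single bond. C8-O4 drops to a single bond. Nothing on the list breaks outright, which is worth writing down, since a ring gets built here and no atom leaves. In the starting pair, C1 carries its own oxygen and is double-bonded to C3, and C3 holds the two chlorines. C8 is the carbonyl carbon, with one hydrogen and the carbon bearing the two methoxy groups. In the drawn product, C3 links C1 and C8, and O4 links C1 and C8 as well. C1 keeps its own oxygen as a carbonyl.

As drawn, from left to right, this step is a [2+2] cycloaddition of a ketene with a carbonyl compound to a beta-lactone.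

The product `COC(OC)[C@H]1OC(=O)C1(Cl)Cl` has a four-membered ring of three carbons and one oxygen.

Now the part I need to keep straight. One saddle point can be quoted as several different barriers, all of them correct, depending on how the number is set up. So how high is this one? Does the number move when only the method changes and the geometries stay fixed? Does it move when a continuum solvent comes in? And where does the step end in energy?

Convention for these notes: unless something else is named, an energy here is an electronic energy at ωB97M-V/def2-TZVP on geometries from B3LYP-D3(BJ)/def2-SVP in the gas phase, and a barrier is counted from the separated molecules. The step's reference value is a barrier of 19.4 kcal/mol in electronic energy above the separated molecules at ωB97M-V/def2-TZVP//B3LYP-D3(BJ)/def2-SVP in the gas phase.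

Next, the method, with the structures held fixed. Side by side, the barrier in electronic energy above the separated molecules in the gas phase, always with the saddle point and the minima on both sides as optimised at B3LYP-D3(BJ)/def2-SVP, comes to 13.3 kcal/mol at B3LYP-D3(BJ)/def2-SVP, 18.9 kcal/mol at B3LYP/6-31G(d), 20.5 kcal/mol at ωB97X-D/6-311+G(d,p) and 19.4 kcal/mol at ωB97M-V/def2-TZVP.

Two of those also get a shift of their own, set against the method that produced the geometries. Set against B3LYP-D3(BJ)/def2-SVP, B3LYP/6-31G(d)//B3LYP-D3(BJ)/def2-SVP raises the barrier, counted from the separated molecules, by 5.7 kcal/mol, both in electronic energy in the gas phase. Set against B3LYP-D3(BJ)/def2-SVP, ωB97X-D/6-311+G(d,p)//B3LYP-D3(BJ)/def2-SVP raises the barrier, counted from the separated molecules, by 7.3 kcal/mol, both in electronic energy in the gas phase.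

Last knob: the solvent, two of them, under two continuum models each. Starting with the first solvent and its simpler model, going from the gas phase to a conductor-like polarizable continuum model of acetonitrile at B3LYP-D3(BJ)/def2-SVP, in electronic energy, lowers the barrier, counted from the separated molecules, by 1.4 kcal/mol. Its second model comes next: going from the gas phase to the SMD (solvation model based on density) continuum model of acetonitrile at B3LYP-D3(BJ)/def2-SVP, in electronic energy, lowers the barrier, counted from the separated molecules, by 2.4 kcal/mol. Now the other solvent, in the same order of models. Going from the gas phase to a conductor-like polarizable continuum model of toluene at B3LYP-D3(BJ)/def2-SVP, in electronic energy, moves the barrier, counted from the separated molecules, by 0.7 kcal/mol, which counts as about the same. Going from the gas phase to the SMD (solvation model based on density) continuum model of toluene at B3LYP-D3(BJ)/def2-SVP, in electronic energy, moves the barrier, counted from the separated molecules, by 0.8 kcal/mol, which counts as about the same.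

That leaves the open end of the notes, the energy of the finished ring. The step comes out with a reaction energy of -35.5 kcal/mol in electronic energy between the minima at the two ends of the path at B3LYP-D3(BJ)/def2-SVP in the gas phase. Beside it goes a reaction energy of -38.1 kcal/mol in electronic energy between the minima at the two ends of the path at ωB97M-V/def2-TZVP//B3LYP-D3(BJ)/def2-SVP in the gas phase.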